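`Brc1ccc([C:3]([CH:8]=[C:5]=[O:2])=[O:4])cc1.C1C[C:7](=[O:9])C1>>Brc1ccc([C:3]2=[CH:8][C:5](=[O:2])[O:9][C:7]3(CCC3)[O:4]2)cc1`

`FC(F)(F)[C:3]([CH:8]=[C:5]=[O:2])=[O:4].C1C[C:7](=[O:9])C1>>FC(F)(F)[C:3]1=[CH:8][C:5](=[O:2])[O:9][C:7]2(CCC2)[O:4]1`

The two reactions shown share their class: either one, taken from left to right as drawn, is a [4+2] cycloaddition of an alpha-oxoketene with a carbonyl compound to a 1,3-dioxin-4-one.

Same in both, the 4-bromophenyl member and the trifluoromethyl member: cyclobutanone on the left-hand side, with carbonyl carbon C7 and carbonyl oxygen O9. Next to it stands the alpha-oxoketene. Its C3 carries the ketone oxygen O4 and is bonded to C8; C8 has one hydrogen and a double bond to C5, and C5 has a double bond to O2.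

Right-hand side, each member: one molecule in place of two. It has a new six-membered ring with two oxygens in it, and the four-membered carbon ring of the ketone now shares one carbon with that new ring. Going round the new ring by label: C3, C8, C5, O9, C7, O4, back to C3.

New bonds: O4-C7 and C5-O9, the same two in both members. No bonded pair on the left ends up unbonded on the right. C3-C8 rises to a double bond. O4-C3 drops to a single bond. C8-C5 drops to a single bond. C7-O9 drops to a single bond.

Now the one group that differs, the group on C3. In the 4-bromophenyl member it is a benzene ring with bromine on the ring carbon opposite the attachment point. In the trifluoromethyl member it is a carbon with three fluorines. On both sides it is bonded directly to C3, an atom whose bonds change: the ketone carbon on the left, a ring atom between O4 and C8 on the right. The bromine sits further off.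

The structures of reactants and products were optimised once, at B3LYP-D3(BJ)/def2-SVP, and their harmonic frequencies come from that level too; a difference of 1.0 kcal/mol or less is too close to call; above that, the lower reaction energy is the more negative or less positive one; the reaction energies compared come from the single level B3LYP-D3(BJ)/def2-SVP, for the gas phase; either member's reaction energy is a difference between the separate, relaxed molecules of the two sides: right-hand side less left-hand side; in the free energies the temperature is 298.15 K and each molecule is an ideal gas at 1 atm; both reactions join two molecules into one; the entropy lost with the free motion of two molecules enters only the free energy, with a plus sign.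

In electronic energy, -30.7 kcal/mol is computed as the reaction energy of the 4-bromophenyl member, -29.9 kcal/mol as that of the trifluoromethyl member: too close to call, the difference being 0.8 kcal/mol.

In free energy the 4-bromophenyl member shows a reaction energy of -10.8 kcal/mol, the trifluoromethyl member one of -9.7 kcal/mol; the two differ by 1.1 kcal/mol, with the 4-bromophenyl member the lower.

The difference, the trifluoromethyl member's reaction energy less the 4-bromophenyl member's, is what a formal exchange would cost or give: the trifluoromethyl member's reaction forwards together with the 4-bromophenyl member's backwards.

The shifts from electronic energy to free energy are +19.9 kcal/mol (the 4-bromophenyl member) and +20.2 kcal/mol (the trifluoromethyl member); the difference between the two changes by 0.3 kcal/mol, from +0.8 kcal/mol to +1.1 kcal/mol.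

In this class, where 824 pairs of 468 reactions are counted, the median sizes are 19.7 kcal/mol for the shift of a reaction energy and 0.4 kcal/mol for the change of a difference; in eight pairs out of ten the change stays at 0.8 kcal/mol or less; 551 pairs can be ranked in electronic energy, and in free energy the ranking is unchanged in 498, reversed in 3 and lost, as too close, in 50; this pair is one of the pairs counted for the class.

If a pair is a new one of this class, take the difference in free energy to be its value in electronic energy: within 0.8 kcal/mol of that value eight times out of ten; of the 551 ranked pairs the ranking survives in 498; single reaction energies are shifted at least twice as much, 19.7 kcal/mol against 0.4 kcal/mol in the median; the 0.8 kcal/mol reflects how the differences scatter, not how accurate the harmonic treatment is.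

This pair: a change of 0.3 kcal/mol in the difference, within the 0.8 kcal/mol that covers eight pairs in ten; in electronic energy no lower member can be named, while in free energy the 4-bromophenyl member lies lower.

How often such an estimate holds was counted on some computed cases of the class; for further cases it may hold less often.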